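The path starts from two molecules whose bonds all stand as drawn on the left of the arrow: `C[CH:9]=[N+:7]=[N-:1].CC(C)(C)OC[C:2]#[CH:8]>>CC(C)(C)OC[C:2]1=[CH:8][C@H:9](C)[N:7]=[N:1]1`. As drawn, from left to right, this step is a 1,3-dipolar cycloaddition of a diazo compound to an alkyne. In the first molecule, C9 carries one hydrogen and one methyl group and has a double bond to N7, and N7 has a double bond to the terminal N1. As drawn, N7 bears a formal positive charge and N1 a formal negative charge. In the second molecule, C8 carries one hydrogen and has a triple bond to C2. C2 carries a methylene group, which is joined to an oxygen, and that oxygen is joined to a tert-butyl group.

The product `C[C@H:9]1[CH:8]=[C:2](COC(C)(C)C)[N:1]=[N:7]1` contains a five-membered ring. Going round it from C2, the atoms are C8, C9, N7 and N1. C2 and C8 keep their substituents in this ring, and C9 keeps its methyl group and its hydrogen and has become a stereocentre. Neither nitrogen carries a formal charge any more. Two bonds form, C9-C8 and N1-C2. C9-N7 drops to a single bond, and C8-C2 drops to a double bond. N7-N1 is drawn double on both sides. What the drawings leave open is the height of the barrier and its place along the path.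

What follows is electronic energy at B3LYP-D3(BJ)/def2-SVP in the gas phase, with each barrier counted from the complex of the two partners, wherever nothing else is named. Bond orders are Wiberg bond orders in the IAO basis. The path has a single stage. The atoms to look at are C9 and C8, and N1 and C2. 25% of the way along the stretch of the path in which the bonds change, the electronic energy at B3LYP-D3(BJ)/def2-SVP in the gas phase lies 14.5 kcal/mol above the complex of the two partners; C9-C8 measures 2.28 Å (bond order 0.25), N1-C2 measures 2.44 Å (0.18). Where does the transition state lie? Early or late is judged here by the bond orders: on average the two forming bonds have come 25% of their way at the transition state (early under 40%, late over 60%), which makes it early; the place on the way, in per cent of the stretch, is a second measure. 29% of the stretch of the path in which the bonds change lies before the transition state. How high is the barrier? The calculation finds a 14.6 kcal/mol barrier at B3LYP-D3(BJ)/def2-SVP in the gas phase, in electronic energy, above the complex of the two partners, with a 16.2 kcal/mol barrier at ωB97M-V/def2-TZVP//B3LYP-D3(BJ)/def2-SVP in the gas phase, in electronic energy, above the complex of the two partners beside it. Then C9-C8 and N1-C2 are the bonds to look at again. 74% of the way along the stretch of the path in which the bonds change, the electronic energy at B3LYP-D3(BJ)/def2-SVP in the gas phase lies 18.7 kcal/mol below the complex of the two partners; C9-C8 measures 1.64 Å (bond order 0.92), N1-C2 measures 1.94 Å (0.72). The point at 74% of that stretch is not the path's end: its energy stands 34.5 kcal/mol above the minimum at the product end of the path. The computed step has a -53.2 kcal/mol reaction energy at B3LYP-D3(BJ)/def2-SVP in the gas phase, in electronic energy, between the minima at the two ends of the path.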